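Two bonds have to be made in `COC(=O)[C:2](C)=[N+:6]=[N-:5].C[C:8]#[C:7]c1ccco1>>COC(=O)[C@:2]1(C)[N:6]=[N:5][C:7](c2ccco2)=[C:8]1C`: C2-C8 and N5-C7. C2-N6 drops to a single bond. C8-C7 is a triple bond in the alkyne and a double bond in the product. No atom leaves either molecule: the product holds every atom of both. The step drawn here, read from left to right, is a 1,3-dipolar cycloaddition of a diazo compound to an alkyne. C2 carries the ester group and a methyl group, C8 carries a methyl group, and C7 carries the furan ring. The ring of the product holds C2, N6, N5, C7 and C8, five atoms in all.

The saddle point and the minima on both sides were optimised at B3LYP-D3(BJ)/def2-SVP, and every other level in this discussion is a single point on those geometries. At the saddle point the reacting atoms form a ring of five atoms, with the non-reacting carbonyl group on C2 s-trans. How high does this saddle point stand above the separated molecules? How far does that figure differ from one level to another, and what reaction energy does each level give? What follows is electronic energy at B3LYP-D3(BJ)/def2-SVP in the gas phase, with each barrier counted from the separated molecules, wherever nothing else is named.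

The calculation arrives at a barrier that comes to 14.9 kcal/mol above the separated molecules, in electronic energy at B3LYP-D3(BJ)/def2-SVP in the gas phase. Taking the other levels name by name, the first single point yields a barrier that comes to 24.2 kcal/mol above the separated molecules, in electronic energy at B3LYP/def2-SVP//B3LYP-D3(BJ)/def2-SVP in the gas phase. A pair of levels, one functional on two basis sets, gives a barrier that comes to 17.0 kcal/mol above the separated molecules, in electronic energy at M06-2X/6-31G(d)//B3LYP-D3(BJ)/def2-SVP in the gas phase and a barrier that comes to 21.1 kcal/mol above the separated molecules, in electronic energy at M06-2X/def2-TZVP//B3LYP-D3(BJ)/def2-SVP in the gas phase. The remaining single points bring a barrier that comes to 17.5 kcal/mol above the separated molecules, in electronic energy at PBE0-D3(BJ)/def2-TZVP//B3LYP-D3(BJ)/def2-SVP in the gas phase and a barrier that comes to 18.2 kcal/mol above the separated molecules, in electronic energy at ωB97X-D/def2-SVP//B3LYP-D3(BJ)/def2-SVP in the gas phase.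

Now the reaction energies. The optimised minima carry a reaction energy of -46.5 kcal/mol between the separate, relaxed molecules of the two sides, in electronic energy at B3LYP-D3(BJ)/def2-SVP in the gas phase. In the same order of levels, the first single point yields a reaction energy of -37.2 kcal/mol between the separate, relaxed molecules of the two sides, in electronic energy at B3LYP/def2-SVP//B3LYP-D3(BJ)/def2-SVP in the gas phase. The pair on two basis sets brings a reaction energy of -52.0 kcal/mol between the separate, relaxed molecules of the two sides, in electronic energy at M06-2X/6-31G(d)//B3LYP-D3(BJ)/def2-SVP in the gas phase and a reaction energy of -43.8 kcal/mol between the separate, relaxed molecules of the two sides, in electronic energy at M06-2X/def2-TZVP//B3LYP-D3(BJ)/def2-SVP in the gas phase. The series ends with a reaction energy of -49.8 kcal/mol between the separate, relaxed molecules of the two sides, in electronic energy at PBE0-D3(BJ)/def2-TZVP//B3LYP-D3(BJ)/def2-SVP in the gas phase and a reaction energy of -52.6 kcal/mol between the separate, relaxed molecules of the two sides, in electronic energy at ωB97X-D/def2-SVP//B3LYP-D3(BJ)/def2-SVP in the gas phase.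

What separates each barrier from that of the geometry's own level? The dispersion term comes up at the start of the order: at B3LYP-D3(BJ)/def2-SVP, in electronic energy, the D3(BJ) dispersion term lowers the barrier, counted from the separated molecules, by 9.3 kcal/mol. Turning to the pair on two basis sets, from B3LYP-D3(BJ)/def2-SVP to M06-2X/6-31G(d)//B3LYP-D3(BJ)/def2-SVP the barrier, counted from the separated molecules, rises by 2.1 kcal/mol; both barriers are in electronic energy in the gas phase. On the second basis set of that pair, from B3LYP-D3(BJ)/def2-SVP to M06-2X/def2-TZVP//B3LYP-D3(BJ)/def2-SVP the barrier, counted from the separated molecules, rises by 6.2 kcal/mol; both barriers are in electronic energy in the gas phase. Of the remaining two levels, from B3LYP-D3(BJ)/def2-SVP to PBE0-D3(BJ)/def2-TZVP//B3LYP-D3(BJ)/def2-SVP the barrier, counted from the separated molecules, rises by 2.6 kcal/mol; both barriers are in electronic energy in the gas phase. Lastly, from B3LYP-D3(BJ)/def2-SVP to ωB97X-D/def2-SVP//B3LYP-D3(BJ)/def2-SVP the barrier, counted from the separated molecules, rises by 3.3 kcal/mol; both barriers are in electronic energy in the gas phase.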